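I start with the reactant, `N[C@@H:5]([CH2:2]O)[CH2:6][CH:4]=O`, and read what hangs where. C5 is the stereocentre. It bears the amino group, the hydroxymethyl carbon C2 and the methylene C6. C6 in turn carries the aldehyde carbon C4. C2 holds the hydroxyl group. The chain I care about is C2, C5, C6, C4.

Now the products. One is `C=CN`, the other `O=CCO`. I map them with the labels: `N[C@@H:5]([CH2:2]O)[CH2:6][CH:4]=O>>N[CH:5]=[CH2:6].O=[CH:4][CH2:2]O`. The amino group stays on C5. C5 and C6 stay joined, and C5-C6 rises to a double bond. The hydroxymethyl carbon ends up on the aldehyde carbon, so C2-C4 forms. To free both fragments, C5-C2 breaks and C6-C4 breaks. I commit to that: one bond forms, two break, one goes up in order.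

Which atoms take part at the saddle point? C2, C5, C6 and C4, and they make a ring of four atoms there. Each of the four atoms changes a partner within this one step.

Now I need energies, and I fix the convention once: the level is B3LYP-D3(BJ)/def2-SVP in the gas phase and the energies are given in electronic energy, unless something else is named; a barrier is counted from the minimum at the reactant end of the path. The saddle point and the minima on both sides were optimised at that level; the other levels are single points on those structures.

How high is the barrier for this four-atom exchange, and what does each level say of it? In the calculation, with the saddle point and the minima on both sides kept as optimised at B3LYP-D3(BJ)/def2-SVP, the barrier in electronic energy above the minimum at the reactant end of the path in the gas phase comes to 69.7 kcal/mol at B3LYP-D3(BJ)/def2-SVP, 70.4 kcal/mol at B3LYP/def2-SVP and 73.3 kcal/mol at M06-2X/def2-TZVP.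

Next, the reaction energies. The geometry's own level has a 17.0 kcal/mol reaction energy in electronic energy between the minima at the two ends of the path at B3LYP-D3(BJ)/def2-SVP in the gas phase. Leaving the dispersion term off, I find a 15.8 kcal/mol reaction energy in electronic energy between the minima at the two ends of the path at B3LYP/def2-SVP//B3LYP-D3(BJ)/def2-SVP in the gas phase. The third level yields an 18.5 kcal/mol reaction energy in electronic energy between the minima at the two ends of the path at M06-2X/def2-TZVP//B3LYP-D3(BJ)/def2-SVP in the gas phase.

What does the dispersion term do to the barrier? Computed directly, at B3LYP-D3(BJ)/def2-SVP, in electronic energy, the D3(BJ) dispersion term moves the barrier, counted from the minimum at the reactant end of the path, by 0.6 kcal/mol, which counts as about the same.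

And the shift to the third level? Here going from B3LYP-D3(BJ)/def2-SVP to M06-2X/def2-TZVP//B3LYP-D3(BJ)/def2-SVP, in electronic energy in the gas phase, raises the barrier, counted from the minimum at the reactant end of the path, by 3.5 kcal/mol.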